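Let me read the drawing. In `O=[C:8]=[CH:3]Cl` a chlorine sits on C3, and C3 is double-bonded to C8. C8 also carries a doubly bonded oxygen. I call this molecule the ketene. In `[O:2]=[CH:1]C(F)F` a difluoromethyl group sits on C1, and C1 is double-bonded to O2. I call this one the aldehyde. The product `O=[C:8]1[O:2][C@H:1](C(F)F)[C@@H:3]1Cl` is a lactone with a four-membered ring. I commit to what must happen in this step. C3-C1 forms. C8-O2 forms. C3-C8 drops to a single bond, and so does C1-O2.

What might one expect from these structures? I take the forecaster's line. The forecaster argued that the central ketene carbon C8 would be the electrophilic site. It reasoned that O2 would be the nucleophile through its lone pairs. It reasoned that the chlorine on C3 would make C8 still more electrophilic. The forecaster concluded that C8-O2 should change before C3-C1. The chlorine was also expected to stabilise the negative charge building on C3 once O2 had bonded to C8. The difluoromethyl group should make O2 a poorer donor and C1 a much better acceptor. That would help C3-C1 to close. The forecaster pictured a zwitterion-like region past the saddle point, with C3-C1 closing there. That would make two stages through one transition state. The forecaster judged that the transition state would sit midway in overall progress, since one bond would be largely formed and the other barely begun. The forecaster thought the barrier would reflect charge separation developing without solvent. It expected the aldehyde and the chlorine to offset each other partly.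

Those are expectations only. Now I follow the path from the reactant end. I need an energy scale for that. Barriers are counted from the complex of the two partners; unless something else is named they are given in electronic energy, in the gas phase, at B3LYP-D3(BJ)/def2-SVP. I need a measure for the bonds as well. By bond order is meant the Wiberg bond order in the IAO basis, by charge the IAO charge. I begin near the reactant end and watch the two contacts C3-C1 and C8-O2. At 2% of the stretch of the path in which the bonds change the electronic energy at B3LYP-D3(BJ)/def2-SVP in the gas phase is 12.6 kcal/mol above the complex of the two partners, with C3-C1 at 2.84 Å (bond order 0.02), C8-O2 at 2.17 Å (0.10).

Next I look for the top of the climb. Where does it sit? The transition state lies at 40% of the stretch of the path in which the bonds change. How high is it? The calculation gives a 25.6 kcal/mol barrier in electronic energy above the complex of the two partners at B3LYP-D3(BJ)/def2-SVP in the gas phase. Right beside it stands a 30.6 kcal/mol barrier in electronic energy above the complex of the two partners at ωB97M-V/def2-TZVP//B3LYP-D3(BJ)/def2-SVP in the gas phase. The blind forecast of 26.0 kcal/mol for the barrier in electronic energy above the complex of the two partners at B3LYP-D3(BJ)/def2-SVP in the gas phase came out 0.4 kcal/mol too high, which counts as a hit. As for the place of the saddle point, the blind forecast that the transition state would be central holds: judged by how far the bond changes have come, the transition state is central.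

What do the two new bonds look like at that top? C8-O2 is further along than C3-C1 at the transition state. I mark where each one stands along the stretch. C8-O2 reaches half of its change at 36% of the stretch of the path in which the bonds change, and C3-C1 reaches half of its change at 54% of that stretch. Now the sequence: the blind forecast that C8-O2 would change before C3-C1 along the path has the numbers leaning in its favour: they put C8-O2 ahead, though not by enough on every measure for a firm call.

I go on to the product end and check the ring. At 96% of the stretch of the path in which the bonds change the electronic energy at B3LYP-D3(BJ)/def2-SVP in the gas phase is 8.4 kcal/mol below the complex of the two partners, with C3-C1 at 1.74 Å (bond order 0.90), C8-O2 at 1.39 Å (0.96).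

One thing remains for me to settle, the shape of the whole path. The blind forecast that the path would run in two stages does not hold: the path has a single stage.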